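On seeing `C1N[C@H]1[C@@H]1[NH:8][CH2:7]1` drawn beside `C1N[C@H]1[C@@H]1[NH2+:8][CH-:7]1`, the forecaster thought of a hydrogen moving between two directly bonded atoms of a three-membered ring. The drawn structures show what has to happen. C7-H7 breaks and N8-H7 forms, while the ring atoms and the second aziridine ring attached to the neighbouring ring carbon stay bonded as they were. In the product C7 carries a formal negative charge and N8 a formal positive charge. The three reacting atoms, C7, N8 and H7, form a ring of three atoms at the transition state.

The forecaster reasoned that H7 would have to bridge the two bonded atoms at a very acute angle. It reasoned that neither partial bond could then be well aligned, so the crossing should be costly. The forecaster held that a product with a carbanion next to a positive nitrogen should lie high above the neutral amine. The barrier was therefore expected to exceed that reaction energy. Some relief was expected from the ring carbon, whose bond to hydrogen the forecaster thought to be rich in s-character. The lone pair on N8 was mistakenly expected to point partly toward C7 already; in an aziridine it points outward, away from the ring. The second ring was expected to act as a spectator. From the expected climb the forecaster inferred that the transition state should look like the product. The bond from C7 to H7 should then be stretched, and the bond from N8 to H7 should already be taking shape.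

The geometry comes next. The starting structure has a C7-H7 distance of 1.10 Å at the reactant end of the path, and the path ends with an N8-H7 distance of 1.02 Å at the product end of the path. At the saddle point the calculation gives lengths of 1.17 Å for N8-H7 and 1.39 Å for C7-H7 at the transition state. The motion across it is characterised by a single imaginary frequency of 1156i cm-1. Within that mode, of the stretching of the two forming and breaking bonds in the imaginary mode, C7-H7 makes up 59%.

How far the bonds have changed is a question for bond orders; by bond order is meant the Wiberg bond order in the IAO basis, by charge the IAO charge, at B3LYP-D3(BJ)/def2-SVP. The calculation gives an N8-H7 bond order of 0.52 at the transition state and a C7-H7 bond order of 0.38. In terms of progress, on average the two forming and breaking bonds stand at 59% of their change in bond order. The calculation also gives a synchronicity of 0.98 at the transition state, and along the path the bonds change in one stage. The charges show where the electrons go: the calculation finds -0.17 e on C7 at the reactant end of the path and -0.37 e on C7 at the transition state. For the migrating hydrogen it finds 0.13 e on H7 at the reactant end of the path and 0.27 e on H7 at the transition state.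

The energies remain. For these, the level is ωB97M-V/def2-TZVP//B3LYP-D3(BJ)/def2-SVP in the gas phase and the energies are given in electronic energy, unless something else is named; a barrier is counted from the minimum at the reactant end of the path. The calculation gives a reaction energy of 50.4 kcal/mol in electronic energy between the minima at the two ends of the path at ωB97M-V/def2-TZVP//B3LYP-D3(BJ)/def2-SVP in the gas phase. For the climb to the saddle point it gives a barrier of 66.5 kcal/mol in electronic energy above the minimum at the reactant end of the path at ωB97M-V/def2-TZVP//B3LYP-D3(BJ)/def2-SVP in the gas phase.

The guesses can now be taken one by one. On the height of the climb, the blind forecast of 68.0 kcal/mol for the barrier in electronic energy above the minimum at the reactant end of the path at ωB97M-V/def2-TZVP//B3LYP-D3(BJ)/def2-SVP in the gas phase came out 1.5 kcal/mol too high, which counts as a hit. On the forming bond, the blind forecast of 1.30 Å for N8-H7 at the transition state came out 0.13 Å too long, which counts as a hit. On the breaking bond, the forecast of 1.40 Å for C7-H7 came out 0.01 Å too long, which counts as a hit. On the place of the saddle point along the path, the blind forecast that the transition state would be late does not hold: the saddle point is central.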